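We have two partners on the board: `C/[N+:8]([CH2-:9])=[CH:6]/[C:7](C)=O.C/[CH:3]=[CH:2]\C(F)(F)F>>C[N:8]1[CH2:9][C@@H:3](C)[C@@H:2](C(F)(F)F)[C@H:6]1[C:7](C)=O`. Reading the left-hand partner, C6 carries an acetyl group, with C7 as its carbonyl carbon, and N8 next to it carries a methyl group. C9, on the other side of N8, is a methylene end. In the alkene, C3 carries a methyl group and its neighbour C2 carries a trifluoromethyl group.

As drawn, from left to right, this step is a 1,3-dipolar cycloaddition of an azomethine ylide to an alkene.

Two bonds form between the partners, C6-C2 and C9-C3. The methylene end C9 meets C3, the carbon bearing the methyl group, and C6, the carbon bearing the acetyl group, meets C2, the carbon bearing the trifluoromethyl group. C2-C3 drops to a single bond, and so does C6-N8. The product as drawn holds a five-membered ring. Going round that ring we meet N8, C9, C3, C2 and C6. The left-hand partner brings C6, N8 and C9 to it, and the alkene brings C2 and C3. The acetyl group stays on C6, outside the ring, and the trifluoromethyl group stays on C2. On this path the transition state is exo, and it is s-cis at the non-reacting carbonyl group on C6.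

We fix our terms now: the level is B3LYP-D3(BJ)/def2-SVP in the gas phase, the energies are given in electronic energy and a barrier is counted from the complex of the two partners, unless something else is named. Also, bond orders are Wiberg bond orders in the IAO basis.

Look at the atom pairs C6-C2 and C9-C3 on the stretch in which they bond. 1% of the way along the stretch of the path in which the bonds change, the electronic energy at B3LYP-D3(BJ)/def2-SVP in the gas phase lies 5.0 kcal/mol above the complex of the two partners; C6-C2 measures 2.95 Å (bond order 0.04), C9-C3 measures 2.82 Å (0.06).

Where does the transition state lie on that stretch? 42% of the stretch of the path in which the bonds change lies before the transition state. And how high does it stand? The calculation gives a barrier of 10.1 kcal/mol above the complex of the two partners, in electronic energy at B3LYP-D3(BJ)/def2-SVP in the gas phase. Beside it stands a barrier of 12.2 kcal/mol above the complex of the two partners, in electronic energy at ωB97M-V/def2-TZVP//B3LYP-D3(BJ)/def2-SVP in the gas phase.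

Judged by how far the two forming bonds have come, is this transition state early or late? Early or late is judged here by the bond orders: on average the two forming bonds have come 29% of their way at the transition state (early under 40%, late over 60%), which makes it early; the place on the way, in per cent of the stretch, is a second measure. The path has a single stage.

We turn to C6-C2 and C9-C3 once more. 75% of the way along the stretch of the path in which the bonds change, the electronic energy at B3LYP-D3(BJ)/def2-SVP in the gas phase lies 7.8 kcal/mol below the complex of the two partners; C6-C2 measures 2.17 Å (bond order 0.61), C9-C3 measures 1.70 Å (0.87). From the point at 75% of that stretch the energy has 29.0 kcal/mol yet to fall to the minimum at the product end of the path. The step comes with a reaction energy of -36.8 kcal/mol between the minima at the two ends of the path, in electronic energy at B3LYP-D3(BJ)/def2-SVP in the gas phase. For steps much like this one the more reliable ωB97M-V/def2-TZVP puts the reaction energy about 8 kcal/mol lower than B3LYP-D3(BJ)/def2-SVP does, which would make it about -45 kcal/mol for this step.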